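In `O=C1CC[N+:9](=[CH2:4])[N-:6]1.COC(=O)C[N:5]=[CH2:8]>>COC(=O)C[N:5]1[N:6]2C(=O)CC[N:9]2[CH2:4][CH2:8]1`, two bonds have to be made, C4-C8 and N6-N5. C4 is the methylene end on the ring nitrogen N9, C8 is the methylene end on the imine nitrogen N5, and N6 is the ring nitrogen with the formal negative charge. C4-N9 drops to a single bond, and C8-N5 drops to a single bond. The step drawn here, read from left to right, is a 1,3-dipolar cycloaddition of an azomethine imine to an imine. This way round is one of two ways in which these two partners could add; calculation alone does not settle which way such partners take in an experiment.

How high is the barrier of this step, and how far does that number differ from one level to the next? The saddle point and the minima on both sides were optimised at B3LYP-D3(BJ)/def2-SVP, and each further level named below is a single point on those structures. The level is B3LYP-D3(BJ)/def2-SVP in the gas phase, the energies are given in electronic energy and a barrier is counted from the separated molecules, unless something else is named. For the step itself, the calculation gives a 4.2 kcal/mol barrier above the separated molecules, in electronic energy at B3LYP-D3(BJ)/def2-SVP in the gas phase. Between the two ends of the step lies a reaction energy that comes to -19.4 kcal/mol between the separate, relaxed molecules of the two sides, in electronic energy at B3LYP-D3(BJ)/def2-SVP in the gas phase.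

What does a change of basis set alone bring? A single point on the same structures gives an 11.0 kcal/mol barrier above the separated molecules, in electronic energy at B3LYP-D3(BJ)/def2-TZVP//B3LYP-D3(BJ)/def2-SVP in the gas phase. For the two ends it returns a reaction energy that comes to -9.5 kcal/mol between the separate, relaxed molecules of the two sides, in electronic energy at B3LYP-D3(BJ)/def2-TZVP//B3LYP-D3(BJ)/def2-SVP in the gas phase. Going from B3LYP-D3(BJ)/def2-SVP to B3LYP-D3(BJ)/def2-TZVP//B3LYP-D3(BJ)/def2-SVP, in electronic energy in the gas phase, raises the barrier, counted from the separated molecules, by 6.8 kcal/mol.

The next pair of levels shares one functional and differs in basis set. The first of the pair assigns the step a 5.7 kcal/mol barrier above the separated molecules, in electronic energy at ωB97X-D/def2-SVP//B3LYP-D3(BJ)/def2-SVP in the gas phase. Its figure for the two ends is a reaction energy that comes to -27.7 kcal/mol between the separate, relaxed molecules of the two sides, in electronic energy at ωB97X-D/def2-SVP//B3LYP-D3(BJ)/def2-SVP in the gas phase. Beside the starting figure, going from B3LYP-D3(BJ)/def2-SVP to ωB97X-D/def2-SVP//B3LYP-D3(BJ)/def2-SVP, in electronic energy in the gas phase, raises the barrier, counted from the separated molecules, by 1.5 kcal/mol. The second of the pair assigns the step a 9.4 kcal/mol barrier above the separated molecules, in electronic energy at ωB97X-D/6-311+G(d,p)//B3LYP-D3(BJ)/def2-SVP in the gas phase. Its figure for the two ends is a reaction energy that comes to -20.6 kcal/mol between the separate, relaxed molecules of the two sides, in electronic energy at ωB97X-D/6-311+G(d,p)//B3LYP-D3(BJ)/def2-SVP in the gas phase. Beside the starting figure, going from B3LYP-D3(BJ)/def2-SVP to ωB97X-D/6-311+G(d,p)//B3LYP-D3(BJ)/def2-SVP, in electronic energy in the gas phase, raises the barrier, counted from the separated molecules, by 5.2 kcal/mol.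

Two levels remain, each with a functional of its own. Which numbers do they give? The first of them yields a 5.7 kcal/mol barrier above the separated molecules, in electronic energy at M06-2X/6-31G(d)//B3LYP-D3(BJ)/def2-SVP in the gas phase. For the two ends it has a reaction energy that comes to -23.5 kcal/mol between the separate, relaxed molecules of the two sides, in electronic energy at M06-2X/6-31G(d)//B3LYP-D3(BJ)/def2-SVP in the gas phase. Going from B3LYP-D3(BJ)/def2-SVP to M06-2X/6-31G(d)//B3LYP-D3(BJ)/def2-SVP, in electronic energy in the gas phase, raises the barrier, counted from the separated molecules, by 1.5 kcal/mol. The last level yields a 7.8 kcal/mol barrier above the separated molecules, in electronic energy at PBE0-D3(BJ)/def2-TZVP//B3LYP-D3(BJ)/def2-SVP in the gas phase. For the two ends it has a reaction energy that comes to -19.7 kcal/mol between the separate, relaxed molecules of the two sides, in electronic energy at PBE0-D3(BJ)/def2-TZVP//B3LYP-D3(BJ)/def2-SVP in the gas phase. Going from B3LYP-D3(BJ)/def2-SVP to PBE0-D3(BJ)/def2-TZVP//B3LYP-D3(BJ)/def2-SVP, in electronic energy in the gas phase, raises the barrier, counted from the separated molecules, by 3.6 kcal/mol.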